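`CC[C:4](=O)[O:9]/[C:1](C)=[N:5]/c1ccc(Br)cc1`

Look at the groups around the reacting atoms. C4 carries an ethyl group and a doubly bonded oxygen, and it is tied through O9 to C1. C1 carries a methyl group and is doubly bonded to N5. N5 bears a phenyl ring, and that ring has a bromine opposite the point of attachment. Now you can read the whole step as drawn: `CC[C:4](=O)[O:9]/[C:1](C)=[N:5]/c1ccc(Br)cc1>>CC[C:4](=O)[N:5](c1ccc(Br)cc1)[C:1](C)=[O:9]`. As drawn, from left to right, this step is a Mumm rearrangement.

What must change? Compare the two sides. N5-C4 forms and O9-C4 breaks, so the carbonyl group at C4, with its ethyl group, moves from oxygen to nitrogen. C1-O9 rises to a double bond, and C1-N5 drops to a single bond. On the right, N5 is bonded to C1, to C4 and to the ring.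

How high is the saddle point that links these two structures? And when you say "the barrier", which number do you mean? One saddle point can be quoted as several correct numbers, so we begin by fixing our terms: unless the sentence names something else, read every energy as electronic energy at ωB97M-V/def2-TZVP on geometries from B3LYP-D3(BJ)/def2-SVP in the gas phase and every barrier as measured from the reactant at its lowest located minimum. On those terms, the calculation gives a barrier of 20.0 kcal/mol in electronic energy above the reactant at its lowest located minimum at ωB97M-V/def2-TZVP//B3LYP-D3(BJ)/def2-SVP in the gas phase.

Now hold the structures still and change only the method used for the energy. What do you get? The barrier in electronic energy above the reactant at its lowest located minimum in the gas phase, always with the saddle point and the minima on both sides as optimised at B3LYP-D3(BJ)/def2-SVP, comes to 17.5 kcal/mol at B3LYP-D3(BJ)/def2-SVP, 19.2 kcal/mol at B3LYP/6-31G(d), 17.4 kcal/mol at PBE0-D3(BJ)/def2-SVP, 17.2 kcal/mol at PBE0-D3(BJ)/def2-TZVP and 20.0 kcal/mol at ωB97M-V/def2-TZVP.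

Next, take the level that supplied the geometries as your reference. How far does each of three other levels move the number? Begin with the one that has no dispersion term in its name. Set against B3LYP-D3(BJ)/def2-SVP, B3LYP/6-31G(d)//B3LYP-D3(BJ)/def2-SVP raises the barrier, counted from the reactant at its lowest located minimum, by 1.7 kcal/mol; both barriers are in electronic energy in the gas phase. Then take the two remaining levels, one after the other. Set against B3LYP-D3(BJ)/def2-SVP, PBE0-D3(BJ)/def2-SVP//B3LYP-D3(BJ)/def2-SVP moves the barrier, counted from the reactant at its lowest located minimum, by 0.1 kcal/mol: the two values count as about the same; both barriers are in electronic energy in the gas phase. Set against B3LYP-D3(BJ)/def2-SVP, PBE0-D3(BJ)/def2-TZVP//B3LYP-D3(BJ)/def2-SVP moves the barrier, counted from the reactant at its lowest located minimum, by 0.3 kcal/mol: the two values count as about the same; both barriers are in electronic energy in the gas phase.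

Where does the step lead? The path ends with a reaction energy of -15.1 kcal/mol in electronic energy between the minima at the two ends of the path at B3LYP-D3(BJ)/def2-SVP in the gas phase. The calculation also reports a reaction energy of -13.3 kcal/mol in electronic energy between the minima at the two ends of the path at ωB97M-V/def2-TZVP//B3LYP-D3(BJ)/def2-SVP in the gas phase.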